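A: `[Rh+2:2]<-1<-2<-3<-4([O:3]C(C(C)(C)C)=[O:6])(<-[c]5([c]1([c]2([c]3(C)[c-]54C)C)C)C)<-[n:4]1nc(-c2ccccc2)c(NCc2cnccc2)nc1-c1[cH:5]cccn1>>[Rh+2:2]<-1<-2<-3<-45(<-[c]6(C)[c]1([c]2([c-]4(C)[c]36C)C)C)(<-[n:4]1c(nc(c(n1)-c1ccccc1)NCc1cnccc1)-c1nccc[c:5]51)<-[O:3]=C([OH:6])C(C)(C)C`

B: I start at the phenyl ring, which hangs on a carbon of a triazine. The neighbouring triazine carbon holds an amino nitrogen, and a methylene links that nitrogen to a pyridine ring. Neither of these groups touches the metal at either end of the step.

A: Go on round the triazine.

B: Past a ring nitrogen comes the carbon bearing a second pyridine, joined through the carbon beside that pyridine's own nitrogen. On the other side of the junction sits C5, with H5 on it. Back in the triazine, N4 stands next to the junction carbon and leads us to Rh2.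

A: Where do the numbers for all this come from?

B: OrbMol v2 (a neural network potential) gave energies and structures.

A: How do I read the marks around the metal?

B: Arrows mark atoms through which ligands lend electrons to the metal, and arrows from neighbouring carbons stand together for one side-on hold.

A: What sits on the metal, then?

B: At the start Rh2 carries pentamethylcyclopentadienyl and pivalate.

A: Which atoms move?

B: In the drawing Rh2-C5 and H5-O6 form while C5-H5 breaks. As drawn, the step is a metalation of an aromatic carbon by rhodium, with the proton passed to a bound carboxylate. A new ring appears, running through Rh2, N4, the two junction carbons and C5. At the finish the acid stays on the metal through O3, with the former H5 on O6.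

A: What charge does the drawing carry, and is anything paired with it?

B: The system is a cation with one charge, treated without a counterion.

A: How far has the carbon travelled toward the metal by the top?

B: Rh2-C5 is 2.86 Å at the outset, 2.23 Å at the top and 2.05 Å at the finish.

A: Has the hydrogen left its carbon by then?

B: C5-H5 runs from 1.08 Å at the outset to 1.31 Å at the top. H5-O6 passes from 1.36 Å at the top to 0.98 Å at the finish.

A: What line does the hydrogen take between carbon and oxygen?

B: The angle C5-H5-O6 measures 157° at the top, and at the top the angle O3-Rh2-C5 comes to 100°.

A: Do the bonds already on the metal stay put?

B: Rh2-N4 is 2.07 Å at the top, against 2.09 Å at the outset and 2.07 Å at the finish. Rh2-O3 moves from 2.04 Å at the outset to 2.10 Å at the top and to 2.19 Å at the finish.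

A: What stands behind the energies?

B: OrbMol v2 approximates ωB97M-V/def2-TZVPD, and a small network trained at that level on similar steps corrected the electronic energies. The electronic energies hold no zero-point energy, and a hydrogen moves in this step.

A: Then read me the energies.

B: Numbers mean gas-phase electronic energy, measured from the starting minimum. The path crosses a saddle point 7.5 kcal/mol above the start. The path was traced from one initial conformer. The step ends 11.3 kcal/mol below its start.

A: Where exactly does the count begin?

B: The start is the form with one arm of the carboxylate free, and the cost of getting there from the chelate is not counted. This is a single step of the cycle, from a complex taken as formed.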